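Read from the drawing, the reaction `C[CH:5]=[N+:4]=[N-:3].CN(C)[CH:1]=[CH2:2]>>CN(C)[C@@H:1]1[N:3]=[N:4][C@@H:5](C)[CH2:2]1` has a methyl group on C5 and a dimethylamino group on C1, while N3 carries no substituent and C2 carries only its two hydrogens. As drawn, from left to right, this step is a 1,3-dipolar cycloaddition of a diazo compound to an alkene.

In the diazo compound, `C[CH:5]=[N+:4]=[N-:3]`, the atoms run in a chain from C5 through N4 to N3. C5 bears the methyl group and one hydrogen and is joined by a double bond to N4, which has a formal positive charge. N4 is joined by a double bond to N3, the terminal atom, which has a formal negative charge. In the alkene, `[CH2:2]=[CH:1]N(C)C`, C1 and C2 are joined by a double bond. C1 bears one hydrogen and the dimethylamino group, whose nitrogen is attached directly to C1 and carries two methyl groups. C2 is the methylene end.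

Two bonds form. C5-C2 joins the carbon of the diazo compound to the methylene end of the alkene, and N3-C1 joins the terminal nitrogen to the carbon that bears the dimethylamino group. C5-N4 drops to a single bond, and C2-C1 drops to a single bond. The link between the two nitrogen atoms is drawn double on both sides of the arrow. The product, `C[C@H]1C[C@H](N(C)C)N=N1`, is a five-membered ring with two adjacent nitrogen atoms and carries formal charges on none of its atoms. The dimethylamino group and the methyl group now stand on ring carbons, each of them a stereocentre as drawn.

Geometries from B3LYP-D3(BJ)/def2-SVP; on them electronic energies in the gas phase, barriers from the separated molecules. The barrier of this step: 19.4 kcal/mol at M06-2X/def2-TZVP; 17.8 kcal/mol at ωB97M-V/def2-TZVP; the move, -1.6 kcal/mol. Over 633 steps of the class, computed alike, that change has a median of -1.5 kcal/mol; its middle eight tenths run from -2.0 kcal/mol to -0.9 kcal/mol: this step lies inside that span. A next step of this class computed alike: its barrier at M06-2X/def2-TZVP plus the class's median, give or take 0.6 kcal/mol, is what to expect at ωB97M-V/def2-TZVP: it held in eight of ten or more of these steps. Held against this step: the sum, 17.9 kcal/mol, lies 0.1 kcal/mol from the barrier at ωB97M-V/def2-TZVP, 17.8 kcal/mol: inside the allowance.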